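For the step `COc1ccc([Se@@:6]([CH2:8][CH3:7])=[O:2])cc1>>[CH2:7]=[CH2:8].COc1ccc([Se:6][OH:2])cc1`, how far along its path does the saddle point lie, and where does that place the step among others of its class?

The bonds to be made and broken are these: H7-O2 forms, H7-C7 breaks, C8-Se6 breaks, and C7-C8 rises to a double bond. The step drawn here, read from left to right, is a selenoxide syn elimination.

The reactant `[CH3:7][CH2:8][Se@@:6](=[O:2])c1ccc(OC)cc1` has selenium, Se6, at its centre, and three groups stand on that atom: the oxygen O2, drawn with a double bond, an ethyl group bound through C8, and a benzene ring. The benzene ring carries a methoxy group para to selenium. Selenium is drawn as a stereocentre in the reactant. No formal charge is drawn on any atom.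

The ethyl group supplies both carbons that react. C8 is its methylene end, bonded directly to Se6 and bearing two hydrogens. C7 is its methyl end, one carbon out from selenium, and H7 is one of its three hydrogens. Neither carbon bears any group beyond these hydrogens, the link between the two carbons and the link from C8 to selenium. O2 bears no hydrogen in the reactant.

Reading across the arrow, H7 leaves C7 and ends on O2. C8 parts from selenium, and one molecule becomes two. What remains of the ethyl group is `[CH2:7]=[CH2:8]`, in which C7 and C8 each bear two hydrogens and no other group. The selenium fragment is `COc1ccc([Se:6][OH:2])cc1`, a selenenic acid: Se6 carries two groups, the aryl ring and O2, and O2 carries the former H7. O2 stays bound to selenium, drawn with a double bond on the left and a single bond on the right. The aryl ring stays on selenium too, with its methoxy group in place.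

The atoms that change partners are therefore H7, O2, Se6, C7 and C8. The groups beside them are the aryl ring on Se6, two hydrogens on C8 and two further hydrogens on C7.

Energies are electronic, at B3LYP-D3(BJ)/def2-SVP in the gas phase, counted from the minimum at the reactant end of the path; how far a bond has come means the share made of its change in Wiberg bond order between the path's two ends. The step has a barrier of 19.4 kcal/mol and a reaction energy of -0.6 kcal/mol. The saddle point in numbers: H7-O2 1.30 Å (bond order 0.40), H7-C7 1.32 Å (bond order 0.50) and C8-Se6 2.50 Å (bond order 0.44). On the mean the three forming and breaking bonds have come 48% of their way at the saddle point; the 73 steps of its class computed alike show a median of 46%, eight of ten between 44% and 48%: this step lies at the upper edge of that span, within a point of its end. These steps split at their median reaction energy, -6.7 kcal/mol: the more downhill half has its saddle points at a median of 46%, the other half at 47%: within a point of each other: in this class the two halves do not part; this step is of the less downhill half. Beside two other classes computed alike, from the most downhill on, each with its median reaction energy and the median of how far the bonds have come at its saddle points: 154 steps of the kind a 1,3-dipolar cycloaddition of an azide to an alkyne: -66.5 kcal/mol, 22%; 216 steps of the kind a four-electron ring opening of a 2H-oxete: -27.6 kcal/mol, 48%; this step's own class, 73 steps: -6.7 kcal/mol, 46%. Within 2 points of the median of this step's class: there lie eight of ten or more of its steps, and so much a next step of the class has to allow for. This step's barrier is better taken from ωB97M-V/def2-TZVP, which on the same geometries gives 27.2 kcal/mol.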